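Question: for the shift that turns `[H]/N=[C:1](/N)[C:3](=C)[CH:9]=[O:4]` into `[H]/N=C(/N)OC=C=C`, how high is the barrier at each of the levels applied to it?

Answer. The bonds change within a ring of four atoms at the saddle point, made up of C1, C3, C9 and O4. With labels the step is `[H]/N=[C:1](/N)[C:3](=C)[CH:9]=[O:4]>>[H]/N=[C:1](/N)[O:4][CH:9]=[C:3]=C`. In the reactant the amidine carbon C1 is bonded to C3, and C3 also carries a terminal methylene group and the aldehyde carbon C9, which is double-bonded to O4. In the product C1 is bonded to O4, and the chain from C9 through C3 to the methylene end is an allene. The drawn structures thus show four changes. C1-O4 forms. C1-C3 breaks. C3-C9 rises to a double bond. C9-O4 drops to a single bond. The amidine group as a whole moves from carbon to oxygen, and its two nitrogen atoms stay on C1 throughout.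

Two things are open. How high is the saddle point above the reactant minimum? And by how much does that number differ from one level to another?

The convention comes before any energy: the level is B3LYP-D3(BJ)/def2-SVP in the gas phase and the energies are given in electronic energy, unless something else is named; a barrier is counted from the minimum at the reactant end of the path. The saddle point and the minima on both sides were optimised at that level, and every other level is a single point on those structures.

At the level of the geometries, the climb from the reactant minimum comes out as a barrier of 80.3 kcal/mol in electronic energy above the minimum at the reactant end of the path at B3LYP-D3(BJ)/def2-SVP in the gas phase. The energy change of the step is a 29.4 kcal/mol reaction energy in electronic energy between the minima at the two ends of the path at B3LYP-D3(BJ)/def2-SVP in the gas phase.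

Next the dispersion term is left out. That calculation yields a barrier of 80.2 kcal/mol in electronic energy above the minimum at the reactant end of the path at B3LYP/def2-SVP//B3LYP-D3(BJ)/def2-SVP in the gas phase. As for the size of the correction, at B3LYP-D3(BJ)/def2-SVP, in electronic energy, the D3(BJ) dispersion term moves the barrier, counted from the minimum at the reactant end of the path, by 0.2 kcal/mol, which counts as about the same. The two end minima are separated by a 28.1 kcal/mol reaction energy in electronic energy between the minima at the two ends of the path at B3LYP/def2-SVP//B3LYP-D3(BJ)/def2-SVP in the gas phase.

The third level in the series has a barrier of 85.6 kcal/mol in electronic energy above the minimum at the reactant end of the path at M06-2X/def2-TZVP//B3LYP-D3(BJ)/def2-SVP in the gas phase. Set against the level of the geometries, going from B3LYP-D3(BJ)/def2-SVP to M06-2X/def2-TZVP//B3LYP-D3(BJ)/def2-SVP, in electronic energy in the gas phase, raises the barrier, counted from the minimum at the reactant end of the path, by 5.3 kcal/mol. For the step as a whole this level has a 25.9 kcal/mol reaction energy in electronic energy between the minima at the two ends of the path at M06-2X/def2-TZVP//B3LYP-D3(BJ)/def2-SVP in the gas phase.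

The fourth level returns a barrier of 84.6 kcal/mol in electronic energy above the minimum at the reactant end of the path at ωB97M-V/def2-TZVP//B3LYP-D3(BJ)/def2-SVP in the gas phase. Between the end minima it finds a 28.4 kcal/mol reaction energy in electronic energy between the minima at the two ends of the path at ωB97M-V/def2-TZVP//B3LYP-D3(BJ)/def2-SVP in the gas phase. Against the starting level, going from B3LYP-D3(BJ)/def2-SVP to ωB97M-V/def2-TZVP//B3LYP-D3(BJ)/def2-SVP, in electronic energy in the gas phase, raises the barrier, counted from the minimum at the reactant end of the path, by 4.2 kcal/mol.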